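Let us begin with what the forecaster had in front of it: the structures, the bonds that change, the level, the medium and the question asked. It had no number from the calculation, no energy, no length and no orbital. We put the step on the board as drawn: `O=[N+]([O-])c1ccc([C:1]#[N+:2][O-:4])cc1.Cl[CH:3]=[CH2:7]>>O=[N+]([O-])c1ccc([C:1]2=[N:2][O:4][CH2:7][C@@H:3]2Cl)cc1`.

As drawn, from left to right, this step is a 1,3-dipolar cycloaddition of a nitrile oxide to an alkene.

Partner A is `O=[N+]([O-])c1ccc([C:1]#[N+:2][O-:4])cc1`, which bears C1, N2 and O4, and partner B is `[CH2:7]=[CH:3]Cl`, which bears C3 and C7.

Reading the drawing, we see C1 carrying the nitrophenyl ring and joined by a triple bond to N2, and N2 bears O4. On partner B, C3 carries the chlorine and C7 is the methylene end. Two bonds form, C1-C3 and O4-C7, so a ring of five atoms closes through C1, N2, O4, C7 and C3. In that ring C3-C7 drops to a single bond and C1-N2 drops to a double bond.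

What would somebody with only this drawing say? The forecaster reasoned that the nitrophenyl ring should lower the empty orbital of partner A. It thought that partner B would be a weak donor. The forecaster argued that organising two partners into one rigid transition state should carry an entropic cost. It concluded on a single figure for the barrier in free energy above the complex of the two partners.

On the geometry, the forecaster pictured C1 as the electrophilic site of the dipole. It expected O4-C7 to be the longer of the two forming bonds at the transition state. The forecaster assumed that both forming bonds would still stand some way from their final lengths. The forecaster reasoned that alkene and dipole would be only slightly distorted at this point, and it concluded that the transition state should be early.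

We leave all that on the board and turn to the calculation. Two questions stand open for us: how high the saddle point lies, and what it looks like.

Here the level is ωB97M-V/def2-TZVP//B3LYP-D3(BJ)/def2-SVP in the gas phase, energies are told in free energy (low modes after Grimme, 1 atm) and a barrier is measured from the complex of the two partners, save where something else is named.

We begin with the frontier orbitals of the two partners. The gap from the HOMO of partner B to the LUMO of partner A at B3LYP-D3(BJ)/def2-SVP, 4.0 eV, is smaller than the gap from the HOMO of partner A to the LUMO of partner B at B3LYP-D3(BJ)/def2-SVP, 7.0 eV.

How high, then, is the saddle point in free energy, counted from the complex? With the saddle point and the minima on both sides kept as optimised at B3LYP-D3(BJ)/def2-SVP, the barrier in free energy (low modes after Grimme, 1 atm) above the complex of the two partners in the gas phase comes to 18.9 kcal/mol at B3LYP-D3(BJ)/def2-SVP, 19.6 kcal/mol at B3LYP/6-31G(d), 16.3 kcal/mol at B3LYP-D3(BJ)/6-31G(d), 22.9 kcal/mol at ωB97X-D/def2-TZVP and 21.3 kcal/mol at ωB97M-V/def2-TZVP. The blind forecast of 19.0 kcal/mol for the barrier in free energy (low modes after Grimme, 1 atm) above the complex of the two partners at ωB97M-V/def2-TZVP//B3LYP-D3(BJ)/def2-SVP in the gas phase turned out 2.3 kcal/mol too low.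

The path has a single stage. The other end of that path is the product, `O=[N+]([O-])c1ccc(C2=NOC[C@@H]2Cl)cc1`, and the calculation has a reaction energy of -39.3 kcal/mol in free energy (low modes after Grimme, 1 atm) between the minima at the two ends of the path at ωB97M-V/def2-TZVP//B3LYP-D3(BJ)/def2-SVP in the gas phase.

And what does the saddle point look like? We measure the two forming bonds one at a time, beginning with the carbon-carbon bond. The optimised structure has C1-C3 at 2.21 Å at the transition state. The forecast of 2.20 Å for C1-C3 turned out 0.01 Å too short, which counts as a hit.

Now the carbon-oxygen bond, where the same structure has O4-C7 at 2.26 Å. The forecast of 2.35 Å for O4-C7 turned out 0.09 Å too long, which counts as a hit.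

For scale we write the closed ring beside these, with C1-C3 at 1.51 Å at the product end of the path and O4-C7 at 1.44 Å.

Lengths alone leave us wanting the electrons as well. Charges are IAO charges and bond orders are Wiberg bond orders in the IAO basis, at B3LYP-D3(BJ)/def2-SVP. The saddle point carries a bond order of 0.31 for C1-C3 at the transition state and a bond order of 0.25 for O4-C7. Among the bonds that the two partners bring with them, we read a bond order of 2.03 for C1-N2, a bond order of 1.64 for C3-C7 and a bond order of 1.43 for N2-O4.

We also follow the charge on the two atoms of the new carbon-oxygen bond. The path carries O4 from -0.35 e on O4 at the reactant end of the path to -0.28 e on O4 at the transition state. On partner B, C7 goes from -0.29 e on C7 at the reactant end of the path to -0.25 e on C7 at the transition state.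

How far along are the two forming bonds? C1-C3 stands at 31% of its change in bond order, and O4-C7 stands at 26% of its change in bond order. On average the two forming bonds stand at 29% of their change in bond order. The blind forecast that the transition state would be early holds: the transition state is early.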